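`[H]/N=[C:4](/[CH:1]=[CH:6]\N)[C:8](C)(C)[CH3:9]`

As drawn, C4 is an imine carbon whose nitrogen bears one hydrogen, and it carries a tert-butyl group through C8 and an alkenyl arm through C1, with an amino group at the end of that arm on C6: `[H]/N=[C:4](/[CH:1]=[CH:6]\N)[C:8](C)(C)[CH3:9]>>C[C:8](C)=[CH2:9].N=[C:4]=[CH:1][CH2:6]N`. Sorted by what happens to the bonds, this step stands with steps that start from one molecule, from two public data sets, recomputed alike, in which likewise a carbon-hydrogen bond forms, a carbon-carbon bond breaks, a carbon-hydrogen bond breaks, two carbon-carbon single bonds become double bonds and a carbon-carbon double bond becomes a single bond. The sorting looks at the changing bonds and at which of them share an atom, at nothing beyond in the molecule; the members hold up to 10 non-hydrogen atoms.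

The single reactant is an open chain. C8 is the quaternary carbon of the tert-butyl group: it holds two methyl groups, a third methyl carbon, C9, and C4. C9 carries H9 among its three hydrogens. C1 and C6 are the two alkene carbons, each bearing one hydrogen, with C1 bonded to C4 and C6 bearing the amino group. In this step C9-H9 breaks and C6-H9 forms. C8-C4 breaks as well, and that cuts the molecule into two fragments. C8-C9 rises to a double bond, C4-C1 rises to a double bond, and C1-C6 drops to a single bond. At the saddle point the reacting atoms C1, C4, C8, C9, H9 and C6 form a ring of six atoms. The products are isobutene and a ketenimine, in which C4 bears two double bonds, one to nitrogen and one to C1, and C6 is a methylene carbon beside its amino group.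

Electronic energies in the gas phase, barriers from the minimum at the reactant end of the path; both levels on geometries from B3LYP-D3(BJ)/def2-SVP. From M06-2X/def2-TZVP to ωB97M-V/def2-TZVP this step's barrier goes from 70.3 kcal/mol to 72.1 kcal/mol: by +1.8 kcal/mol. Over 50 steps of the class, computed alike, that change has a median of +1.3 kcal/mol; its middle eight tenths run from -0.1 kcal/mol to +2.0 kcal/mol: this step lies inside that span. The class moves by +1.3 kcal/mol in the median, by less than its allowance; on a single step the median may help or not; the barrier at ωB97M-V/def2-TZVP of a next step computed alike is estimated by its barrier at M06-2X/def2-TZVP with the class's median added, give or take 1.4 kcal/mol: it held in eight of ten or more of these steps. This step itself: 70.3 kcal/mol at M06-2X/def2-TZVP against 72.1 kcal/mol at ωB97M-V/def2-TZVP, 1.8 kcal/mol apart; with the median added 71.6 kcal/mol, 0.5 kcal/mol apart: within the allowance. This step belongs to the 50 steps counted.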